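Two bonds change hands in this allyl vinyl ether, which carries a trimethylsilyloxy group on the far end of its allyl double bond: `C[Si](C)(C)O/[CH:2]=[CH:5]/[CH2:6][O:4][CH:8]=[CH2:9]>>C[Si](C)(C)O[C@@H:2]([CH2:9][CH:8]=[O:4])[CH:5]=[CH2:6]`. As drawn, C9-C2 forms and O4-C6 breaks, and the product is an aldehyde with a vinyl group and the silyl ether on one carbon. The reacting atoms form a ring of six atoms at the transition state, a chair.

Reactant end of the path, transition state, product end: in that order, the Wiberg orders (IAO basis, at B3LYP-D3(BJ)/def2-SVP) of the bonds that change: C9-C2 0.00, 0.28, 0.97; O4-C6 0.92, 0.34, 0.00; C8-O4 1.07, 1.43, 1.94; C6-C5 1.03, 1.49, 1.97; C9-C8 1.88, 1.51, 1.00; C5-C2 1.80, 1.39, 1.00.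

O4-C6 is the link between the ether oxygen and the allylic methylene group, and C9-C2 joins the vinyl ether's methylene end to the carbon that bears the silyloxy group. In the calculation, at the transition state O4-C6, which breaks, has gone through 63% of its change in bond order, the most among the bonds that form or break, and C9-C2, which forms, through 29%, the least. Over the bonds that form or break (C9-C2 and O4-C6), and not over those that only change their order, the synchronicity at the transition state comes to 0.64; at 1 all of them would have gone through the same share of their change in bond order. O4-C6 makes up 56% of the stretching of the two forming and breaking bonds in the transition state's imaginary mode (390i cm-1): the largest share.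

In e, and once more in the order reactant end of the path, transition state, product end, the labelled atoms bear these IAO charges, at B3LYP-D3(BJ)/def2-SVP: C9 -0.37, -0.35, -0.30; C8 0.07, 0.14, 0.27; O4 -0.34, -0.44, -0.37; C6 -0.03, -0.15, -0.27; C5 -0.25, -0.22, -0.14; C2 0.09, 0.15, 0.12.

C6 is the allylic methylene carbon, which ends up as the terminal carbon of the product's vinyl group; O4 is the ether oxygen next to it, which ends up as the aldehyde oxygen. By the computed charges, the two largest shifts toward negative charge among the labelled atoms on the way to the transition state are C6's and O4's: 0.12 e and 0.10 e. Each of these two atoms sits between the breaking bond O4-C6 and a neighbouring bond that is drawn single in the reactant and double in the product. Added up over the changing bonds that end at one atom, the Wiberg orders at the reactant end of the path, at the transition state and at the product end come to: C6 (O4-C6 and C6-C5): 1.95, 1.83, 1.97, lowest at the transition state; O4 (O4-C6 and C8-O4): 1.99, 1.77, 1.94, lowest at the transition state.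

For the whole shift of the vinyl ether onto the silyloxy-bearing carbon, the computed cost is a 32.5 kcal/mol barrier in electronic energy above the reactant at its lowest located minimum at ωB97M-V/def2-TZVP//B3LYP-D3(BJ)/def2-SVP in the gas phase.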